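Take the step as drawn and read it group by group: `C1CO[B:2]([CH2:4][C:7](C2CC2)=[O:3])OC1>>C1CO[B:2]([O:3][C:7](C2CC2)=[CH2:4])OC1`. On the left, boron B2 carries two ring oxygens and the methylene carbon C4. That ring has six members. Next door to C4 stands the carbonyl carbon C7, and C7 bears the oxygen O3 and a cyclopropyl group. So you have a chain of B2, C4, C7 and O3, with boron at one end and oxygen at the other. On the right, the same atoms are joined differently: B2 sits on O3, O3 sits on C7, and C7 carries C4 as a methylene end. Count the bonds at boron: three in each drawing, and in each drawing two of them go to ring oxygens. What differs is the third. Look at C7 as well: on the left it is a carbonyl carbon, and on the right it is a carbon of a double bond to C4 with O3 on it. The cyclopropyl group stays on C7 in both drawings.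

The step drawn here, read from left to right, is a 1,3-shift of boron from carbon to oxygen in an alpha-boryl ketone.

Now name the bonds you must follow. B2-O3 forms and B2-C4 breaks. C4-C7 rises to a double bond, and C7-O3 drops to a single bond. The ring on boron and the cyclopropyl group show no drawn change, so your eye belongs on those four atoms for the whole walk.

Fix the terms for the numbers that come next. What follows is electronic energy at B3LYP-D3(BJ)/def2-SVP in the gas phase, with each barrier counted from the minimum at the reactant end of the path, wherever nothing else is named. Bond orders are Wiberg bond orders in the IAO basis and charges are IAO charges. The path has a single stage.

Now walk along the path from the reactant end, with your eye on B2 and its two neighbours O3 and C4. In the calculation, the point at 25% of the stretch of the path in which the bonds change has an electronic energy at B3LYP-D3(BJ)/def2-SVP in the gas phase of 17.9 kcal/mol above the minimum at the reactant end of the path, with 1.89 Å for B2-O3 (bond order 0.32), 1.64 Å for B2-C4 (0.83).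

How high is the barrier? The calculation finds a barrier that comes to 26.4 kcal/mol above the minimum at the reactant end of the path, in electronic energy at B3LYP-D3(BJ)/def2-SVP in the gas phase. Beside that stands a barrier that comes to 25.1 kcal/mol above the minimum at the reactant end of the path, in electronic energy at ωB97M-V/def2-TZVP//B3LYP-D3(BJ)/def2-SVP in the gas phase.

Where does the transition state lie? On the computed path, the transition state comes at 49% of the stretch of the path in which the bonds change. And how far have the bonds changed there? At the transition state the two forming and breaking bonds stand, on average, at 54% of their change in bond order; under 40% counts as early and over 60% as late, so it is central; the per cent of the stretch measures something else, the place on the way.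

And once past the transition state, what do B2-O3 and B2-C4 look like? The point at 97% of the stretch of the path in which the bonds change has an electronic energy at B3LYP-D3(BJ)/def2-SVP in the gas phase of 1.2 kcal/mol below the minimum at the reactant end of the path, with 1.39 Å for B2-O3 (bond order 0.97), 2.67 Å for B2-C4 (0.02). The point at 97% of that stretch is not the path's end: its energy stands 7.7 kcal/mol above the minimum at the product end of the path. The step has a reaction energy that comes to -8.9 kcal/mol between the minima at the two ends of the path, in electronic energy at B3LYP-D3(BJ)/def2-SVP in the gas phase.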